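Two small molecules meet: a carboxylic acid whose carbonyl carbon bears a hydrogen, and a cumulated chain of nitrogen, carbon and oxygen with a hydrogen on nitrogen. The whole change is `O=[CH:9]O.N=[C:7]=[O:4]>>[H]/N=[CH:7]/[O:4][C:9](=O)O`. Two bonds form, C7-H9 and C9-O4, and one bond breaks, C9-H9. The product is an imine carbon linked through oxygen to a carbonic acid group.

By name, partner A is `O=[CH:9]O`, which bears H9 and C9, and partner B is `N=[C:7]=[O:4]`, which bears O4 and C7. For the starting geometry of these two molecules, at the reactant end of the path the two partners lie side by side in one complex. The reacting atoms H9, C9, O4 and C7 form a ring of four atoms at the transition state.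

Reactant end of the path, transition state, product end: in that order, the Wiberg orders (IAO basis, at B3LYP-D3(BJ)/def2-SVP) of the bonds that change: C7-H9 0.00, 0.42, 0.91; C9-O4 0.00, 0.40, 1.03; C9-H9 0.89, 0.38, 0.00; C7-O4 1.83, 1.36, 0.97.

C9-H9 is the bond from the acid's carbonyl carbon to its hydrogen, and C9-O4 joins that carbon to the terminal oxygen of the chain. For these two bonds, at the transition state C9-H9, which breaks, has gone through 58% of its change in bond order, the most among the bonds that form or break, and C9-O4, which forms, through 38%, the least.

In e, and once more in the order reactant end of the path, transition state, product end, the named atoms bear these IAO charges, at B3LYP-D3(BJ)/def2-SVP: H9 0.12, 0.02, 0.13; C9 0.42, 0.57, 0.67; O4 -0.37, -0.41, -0.30; C7 0.54, 0.41, 0.21.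

C7 is the middle carbon of the chain, drawn with a double bond to nitrogen on one side and to O4 on the other. In the calculation, the largest shift toward negative charge among the named atoms on the way to the transition state is C7's: 0.13 e.

C9 carries a carbonyl oxygen and a hydroxyl group in both drawings. By the computed charges, on the way to the transition state C9 has become more positive by 0.15 e: the largest such shift among the named atoms.

For the acid molecule that holds C9 and H9, partner A as a whole bears a net charge of +0.13 e at the transition state: it has given up that much negative charge to the other partner.

Added up over the changing bonds that end at one atom, the Wiberg orders at the reactant end of the path, at the transition state and at the product end come to: C7 (C7-H9 and C7-O4): 1.83, 1.78, 1.88, at the transition state neither lowest nor highest by as much as 0.10; C9 (C9-O4 and C9-H9): 0.89, 0.78, 1.03, lowest at the transition state.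

For the hydrogen H9 to pass through the ring of four atoms, the calculation gives a barrier in electronic energy above the separated molecules at ωB97M-V/def2-TZVP//B3LYP-D3(BJ)/def2-SVP in the gas phase that comes to 76.7 kcal/mol.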